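A: The forecaster saw the drawn structures, `[CH2:8]=[C:3](C)[C:5](=[O:9])[NH:1]N` going to `CC(=C=O)CNN`, the list of bonds that change, and the method. It saw no energy, no distance and no bond order.

B: What can anyone read off the drawing?

A: N1 carries the second nitrogen and sits on the carbonyl carbon C5. In the product it sits on the methylene carbon C8. C8-N1 forms, N1-C5 breaks. The reacting atoms close a ring of four at the saddle point.

B: And how did the forecaster argue toward a barrier?

A: The forecaster reasoned that the delocalisation of the lone pair on nitrogen into the carbonyl group would be given up on the way. It thought that a ring of four atoms would give the two changing bonds poor overlap with the pi system. The forecaster judged the ketene product to be much less stable than the amide, and it concluded that the barrier would have to exceed that difference by the cost of the ring.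

B: Position of the saddle point?

A: The forecaster inferred from the energy difference that the transition state should lie close to the product. It pictured the new bond to C8 as already quite short, and it pictured the old bond to C5 as well stretched.

B: Then geometry next. Where does the new bond stand?

A: The optimised saddle point has a C8-N1 distance of 1.91 Å at the transition state, against a C8-N1 distance of 1.45 Å at the product end of the path. On this bond, the blind forecast of 1.80 Å for C8-N1 at the transition state was 0.11 Å too short, which counts as a hit.

B: And the amide bond?

A: It starts from an N1-C5 distance of 1.37 Å at the reactant end of the path and the saddle point shows an N1-C5 distance of 1.53 Å at the transition state. The forecast of 1.98 Å for N1-C5 was 0.45 Å too long.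

B: Which motion carries the molecule over the top?

A: The frequency analysis yields a single imaginary frequency of 592i cm-1, and C8-N1 makes up 96% of the stretching of the two forming and breaking bonds in the imaginary mode.

B: Lengths are one scale. What do the bond orders say?

A: A word on definitions: bond orders are Wiberg bond orders in the IAO basis and charges are IAO charges, at B3LYP-D3(BJ)/def2-SVP. In the calculation, C8-N1 stands at 55% of its change in bond order at the transition state, and N1-C5 stands at 30% of its change in bond order. Over the pair, the two forming and breaking bonds have made 43% of their change in bond order on average.

B: Which brings us to the place of the saddle point on the path.

A: The blind forecast that the transition state would be late does not hold: the saddle point is central.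

B: Now the energies. What is the convention?

A: Here it is: unless something else is named, an energy here is an electronic energy at ωB97M-V/def2-TZVP on geometries from B3LYP-D3(BJ)/def2-SVP in the gas phase, and a barrier is counted from the minimum at the reactant end of the path. The ketene end gives a reaction energy in electronic energy between the minima at the two ends of the path at ωB97M-V/def2-TZVP//B3LYP-D3(BJ)/def2-SVP in the gas phase that comes to 25.9 kcal/mol.

B: How high is the climb, and does it depend on the functional?

A: Two other functionals were tried on the same geometries. One gives a 59.6 kcal/mol barrier in electronic energy above the minimum at the reactant end of the path at B3LYP-D3(BJ)/def2-SVP in the gas phase. Another gives a 62.8 kcal/mol barrier in electronic energy above the minimum at the reactant end of the path at M06-2X/def2-TZVP//B3LYP-D3(BJ)/def2-SVP in the gas phase. The reference value is a 61.6 kcal/mol barrier in electronic energy above the minimum at the reactant end of the path at ωB97M-V/def2-TZVP//B3LYP-D3(BJ)/def2-SVP in the gas phase.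

B: And the verdict on that height?

A: For the barrier, the blind forecast of 62.0 kcal/mol for the barrier in electronic energy above the minimum at the reactant end of the path at ωB97M-V/def2-TZVP//B3LYP-D3(BJ)/def2-SVP in the gas phase was 0.4 kcal/mol too high, which counts as a hit.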